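Start with the bonds in `C[C@@H:1]1[CH2:8][C:6](c2ccncc2)=[N:9]1>>C/[CH:1]=[N:9]/[C:6](c1ccncc1)=[CH2:8]`: C8-C1 breaks, C8-C6 rises to a double bond, N9-C1 rises to a double bond, and C6-N9 drops to a single bond. The methyl group sits on C1 and the pyridine ring on C6, and both are still in place in the product. The reactant holds a four-membered ring of three carbons and one nitrogen, while the product is an open chain.

The step drawn here, read from left to right, is a four-electron ring opening of a 1-azetine.

Anyone planning to make this open chain will ask for one number, the height of the climb, but one saddle point can carry several. How high is it? Counted from where? With which method of calculation? And what becomes of it when a solvent enters the model?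

Some ground rules come before any figure: unless something else is named, an energy here is an electronic energy at ωB97M-V/def2-TZVP on geometries from B3LYP-D3(BJ)/def2-SVP in the gas phase, and a barrier is counted from the reactant at its lowest located minimum. On that footing the ring opening faces a barrier of 34.6 kcal/mol in electronic energy above the reactant at its lowest located minimum at ωB97M-V/def2-TZVP//B3LYP-D3(BJ)/def2-SVP in the gas phase.

One molecule goes in, so there are no separated partners to count from. A reaction path does have its own minimum at the reactant end, though, and that starting point brings a barrier of 34.6 kcal/mol in electronic energy above the minimum at the reactant end of the path at ωB97M-V/def2-TZVP//B3LYP-D3(BJ)/def2-SVP in the gas phase.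

Next, keep the structures and change the method. Four methods stand side by side: on the geometries optimised at B3LYP-D3(BJ)/def2-SVP, the saddle point's and those of the minima on both sides, the barrier in electronic energy above the reactant at its lowest located minimum in the gas phase comes to 31.9 kcal/mol at B3LYP-D3(BJ)/def2-SVP, 32.9 kcal/mol at B3LYP/6-31G(d), 34.4 kcal/mol at M06-2X/6-311+G(d,p) and 34.6 kcal/mol at ωB97M-V/def2-TZVP. Two of these can be set directly beside the method that made the geometries. For one of them, in electronic energy in the gas phase, the change from B3LYP-D3(BJ)/def2-SVP to B3LYP/6-31G(d)//B3LYP-D3(BJ)/def2-SVP moves the barrier, counted from the reactant at its lowest located minimum, by 1.0 kcal/mol, which counts as about the same. For the other, in electronic energy in the gas phase, the change from B3LYP-D3(BJ)/def2-SVP to M06-2X/6-311+G(d,p)//B3LYP-D3(BJ)/def2-SVP raises the barrier, counted from the reactant at its lowest located minimum, by 2.6 kcal/mol.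

The surrounding medium comes last, with two solvents and two continuum treatments of each. For the one solvent, going from the gas phase to a conductor-like polarizable continuum model of acetonitrile at B3LYP-D3(BJ)/def2-SVP, in electronic energy, moves the barrier, counted from the reactant at its lowest located minimum, by 0.0 kcal/mol, which counts as about the same. With its second treatment, going from the gas phase to the SMD (solvation model based on density) continuum model of acetonitrile at B3LYP-D3(BJ)/def2-SVP, in electronic energy, moves the barrier, counted from the reactant at its lowest located minimum, by 0.8 kcal/mol, which counts as about the same. For the other solvent, going from the gas phase to a conductor-like polarizable continuum model of toluene at B3LYP-D3(BJ)/def2-SVP, in electronic energy, moves the barrier, counted from the reactant at its lowest located minimum, by 0.0 kcal/mol, which counts as about the same. With its second treatment, going from the gas phase to the SMD (solvation model based on density) continuum model of toluene at B3LYP-D3(BJ)/def2-SVP, in electronic energy, moves the barrier, counted from the reactant at its lowest located minimum, by 0.7 kcal/mol, which counts as about the same.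

That leaves the destination of the step, the open chain `C=C(/N=C/C)c1ccncc1`. The step has a reaction energy in electronic energy between the minima at the two ends of the path at ωB97M-V/def2-TZVP//B3LYP-D3(BJ)/def2-SVP in the gas phase that comes to -1.6 kcal/mol. The path shows a reaction energy in electronic energy between the minima at the two ends of the path at B3LYP-D3(BJ)/def2-SVP in the gas phase that comes to -5.5 kcal/mol.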